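`[CH2:6]=[CH2:5].O[NH:2][N:1](O)[OH:3]`

Two bonds have to form, C6-N2 and C5-H3. Two have to break, O3-H3 and N1-N2. I also see C5-C6 drop to a single bond, and N1-O3 rise to a double bond. I write the whole step out: `[CH2:6]=[CH2:5].O[NH:2][N:1](O)[OH:3]>>O[NH:2][CH2:6][CH3:5].O[N:1]=[O:3]`. H3 travels from O3 to C5. N2 leaves N1 and ends up on C6. Both new bonds land on the carbons of `C=C`, and `[O:3]=[N:1]O` is what stays behind around N1. The other product is `CCNO`.

I trace the path of the electrons around the atoms that take part. At the saddle point the reacting atoms form a ring of six atoms: C5, C6, N2, N1, O3 and H3.

Now the open questions. How high is this saddle point? How far does that number differ from level to level? What does the dispersion term do to it? And what happens to the reaction energy?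

The saddle point and the minima on both sides were optimised at B3LYP-D3(BJ)/def2-SVP, in the gas phase. I keep those structures throughout. Every other level is a single point on them.

Energies are given in electronic energy at B3LYP-D3(BJ)/def2-SVP in the gas phase, unless something else is named, and a barrier is counted from the separated molecules. I begin with the geometry's own level. The calculation gives a 35.1 kcal/mol barrier in electronic energy above the separated molecules at B3LYP-D3(BJ)/def2-SVP in the gas phase. For the two sides of the step, I note a reaction energy of -35.9 kcal/mol in electronic energy between the separate, relaxed molecules of the two sides at B3LYP-D3(BJ)/def2-SVP in the gas phase.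

Next I remove the dispersion term and keep the basis set. With that term gone, I have a 40.1 kcal/mol barrier in electronic energy above the separated molecules at B3LYP/def2-SVP//B3LYP-D3(BJ)/def2-SVP in the gas phase. Across the step I write down a reaction energy of -35.8 kcal/mol in electronic energy between the separate, relaxed molecules of the two sides at B3LYP/def2-SVP//B3LYP-D3(BJ)/def2-SVP in the gas phase. At B3LYP-D3(BJ)/def2-SVP, in electronic energy, the D3(BJ) dispersion term lowers the barrier, counted from the separated molecules, by 5.0 kcal/mol.

One level remains, again on the same structures. Here I arrive at a 42.9 kcal/mol barrier in electronic energy above the separated molecules at M06-2X/def2-TZVP//B3LYP-D3(BJ)/def2-SVP in the gas phase. The two sides of the step stand at a reaction energy of -31.0 kcal/mol in electronic energy between the separate, relaxed molecules of the two sides at M06-2X/def2-TZVP//B3LYP-D3(BJ)/def2-SVP in the gas phase. Going from B3LYP-D3(BJ)/def2-SVP to M06-2X/def2-TZVP//B3LYP-D3(BJ)/def2-SVP, in electronic energy in the gas phase, raises the barrier, counted from the separated molecules, by 7.8 kcal/mol.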